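A: On seeing `c1cc(ccc1-c1[nH]c2cc(-c3ccc(F)cc3)c[n:2]c2n1)OC.c1cc([CH2:3][Br:8])ccc1F>>c1cc(-c2[nH]c3cc(c[n+:2]([CH2:3]c4ccc(F)cc4)c3n2)-c2ccc(cc2)F)ccc1OC.[Br-:8]`, the forecaster thought of two neutral partners becoming a separated pair of charges, a cation and a bromide anion.

B: In kind, the step is an SN2 attack on an alkyl halide by a pyridine-type ring nitrogen. With what in mind did it judge the barrier?

A: The forecaster reasoned that only the electrostatic attraction inside the pair would stabilise that charge. It expected a late transition state. The carbon-bromine bond should stretch beyond its normal length, and the new nitrogen-carbon bond should be fairly advanced.

B: What would help the reaction?

A: The forecaster argued that the benzene ring on C3 should delocalise charge there and lower the barrier. It also thought the fused imidazole ring and the anisyl group would make N2 a reasonably good nucleophile.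

B: And what would count against it?

A: The forecaster expected mild lone-pair repulsion from the basic ring nitrogen beside N2. It also reasoned that a stacked arrangement of the two partners would have to be partly given up for a collinear approach, and that this would raise the barrier.

B: How did it weigh those?

A: It concluded that these effects would balance out in a single figure for the barrier and a single length for each of the two bonds.

B: Then to the calculation. What stands behind its numbers?

A: Both energies and geometries were produced by the neural network potential OrbMol v2. Values are gas-phase electronic energy, measured from the two partners' complex, unless said otherwise.

B: How large is the barrier, then?

A: This step has a 32.2 kcal/mol barrier. The blind guess of 23.0 kcal/mol for the barrier lies 9.2 kcal/mol under the calculated value. The path was followed from a single initial conformer.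

B: Now the bond that forms. What does the saddle point look like there?

A: GFN2-xTB provided both the charges and the Wiberg bond orders. The product has N2-C3 at 1.49 Å at the product end. The saddle point has N2-C3 with a bond order of 0.41 in the transition structure, and its geometry gives N2-C3 of length 1.92 Å at the transition state. The forecast of 2.05 Å for N2-C3 is 0.13 Å longer than the calculated value.

B: And the bond to bromine, which breaks?

A: The reactant has C3-Br8 of length 1.96 Å at the path's reactant end. The transition state carries C3-Br8 with a bond order of 0.38 in the transition state, and the optimised structure shows C3-Br8 of length 2.64 Å at the saddle point. The guess of 2.50 Å for C3-Br8 is 0.14 Å shorter than the calculated value. The potential aims to copy ωB97M-V in def2-TZVPD.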